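Notes to self on `[CH:8]#[N+:9][S-:3].COC[CH:1]=[C:2](C)C>>COC[C@H:1]1[CH:8]=[N:9][S:3][C:2]1(C)C`.

The forecaster reasoned that a linear dipole with a terminal carbon and a terminal sulfur would add across the carbon-carbon double bond of the alkene.

The step drawn here, read from left to right, is a 1,3-dipolar cycloaddition of a nitrile sulfide to an alkene. Partner A is `[CH:8]#[N+:9][S-:3]`, which bears S3, C8 and N9, and partner B is `COC[CH:1]=[C:2](C)C`, which bears C1 and C2.

Reading the drawing first. C8 and S3 are the two ends of partner A, with N9 between them. S3 bears the formal negative charge and N9 the formal positive charge. C8 and N9 are joined by a triple bond in partner A and by a double bond in the product. C1 carries the methoxymethyl group and one hydrogen, and C2 carries two methyl groups. C1 and C2 are joined by a double bond in partner B and by a single bond in the product. The new bonds are C8-C1 and S3-C2. The product is a five-membered ring.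

The forecaster reasoned that the carbon end should carry most of the bonding development at the transition state. It expected the methoxymethyl group on C1 to offer little resistance. The forecaster guessed a C8-C1 distance on that reasoning. The forecaster expected a wider S3-C2 distance, since sulfur should form longer bonds and the two methyl groups on C2 should push the sulfur away. The forecaster judged the step strongly exothermic, since two new bonds and a ring would form from a reactive dipole. The transition state should therefore sit early on the path. For the barrier the forecaster reasoned that nitrile sulfides should be reactive dipoles with a small gap to the alkene. The alkyl groups should raise the alkene's nucleophilicity, and the two methyl groups on C2 should add a small penalty. From those points the forecaster guessed a figure for the climb above the pre-reaction complex.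

Now the calculation, and the shape of the path comes first. The path has a single stage. The transition state has a single imaginary frequency of 369i cm-1.

Start with the carbon end of the ring closure. There the optimised structure has C8-C1 measuring 2.18 Å at the transition state; the forecast of 2.22 Å for C8-C1 is 0.04 Å longer than the calculated value and counts as a hit. Then the sulfur end, with S3-C2 measuring 2.93 Å. The forecast of 2.52 Å for S3-C2 is 0.41 Å shorter than the calculated value. The product end of the path has C8-C1 measuring 1.52 Å at the product end of the path and S3-C2 measuring 1.88 Å.

What about the motion through the transition state? Of the stretching of the two forming bonds in the imaginary mode, C8-C1 makes up 83%.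

How far have the bonds come? The bond orders are of Wiberg's kind, in the IAO basis and the charges are IAO charges, at B3LYP-D3(BJ)/def2-SVP. The forming bonds carry a bond order of 0.30 for C8-C1 at the transition state and a bond order of 0.21 for S3-C2. The bonds present from the start show a bond order of 2.24 for C8-N9 and a bond order of 1.57 for C1-C2. C8-C1 stands at 30% of its change in bond order, and S3-C2 stands at 22% of its change in bond order. On average the two forming bonds stand at 26% of their change in bond order, next to a synchronicity of 0.85 at the transition state. The blind forecast that the transition state would be early holds: the transition state is early.

The two ends of partner A are worth a look for charge. S3 has -0.13 e on S3 at the reactant end of the path and -0.05 e on S3 at the transition state. C8 has -0.06 e on C8 at the reactant end of the path and -0.03 e on C8 at the transition state.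

Now the energy side. Energies are given in electronic energy at PBE0-D3(BJ)/def2-TZVP//B3LYP-D3(BJ)/def2-SVP in the gas phase, unless something else is named, and a barrier is counted from the complex of the two partners. The step as a whole comes with a reaction energy of -43.1 kcal/mol in electronic energy between the minima at the two ends of the path at PBE0-D3(BJ)/def2-TZVP//B3LYP-D3(BJ)/def2-SVP in the gas phase.

What does distortion cost the partners? The electronic distortion energy of partner B at B3LYP-D3(BJ)/def2-SVP in the gas phase, 8.1 kcal/mol, is smaller than that of partner A, 13.5 kcal/mol. Against that stands an electronic interaction energy of -18.1 kcal/mol between the two distorted partners at the transition state at B3LYP-D3(BJ)/def2-SVP in the gas phase.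

Two continuum media come next. Going from the gas phase to the SMD (solvation model based on density) continuum model of toluene at B3LYP-D3(BJ)/def2-SVP, in electronic energy, raises the barrier, counted from the separated molecules, by 2.1 kcal/mol. Going from the gas phase to the SMD (solvation model based on density) continuum model of acetonitrile at B3LYP-D3(BJ)/def2-SVP, in electronic energy, raises the barrier, counted from the separated molecules, by 3.4 kcal/mol.

How high is the barrier? With the saddle point and the minima on both sides kept as optimised at B3LYP-D3(BJ)/def2-SVP, the barrier in electronic energy above the complex of the two partners in the gas phase comes to 16.6 kcal/mol at B3LYP-D3(BJ)/def2-SVP, 16.2 kcal/mol at B3LYP-D3(BJ)/6-31G(d), 16.9 kcal/mol at B3LYP-D3(BJ)/def2-TZVP, 19.2 kcal/mol at M06-2X/def2-TZVP and 15.5 kcal/mol at PBE0-D3(BJ)/def2-TZVP. The blind forecast of 11.0 kcal/mol for the barrier in electronic energy above the complex of the two partners at PBE0-D3(BJ)/def2-TZVP//B3LYP-D3(BJ)/def2-SVP in the gas phase lies 4.5 kcal/mol under the calculated value.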